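Let us start with what the drawing shows. The diene `C[C:5]1=[CH:3]C[CH:1]=[CH:9]1` is a five-membered ring in which C3, C5, C9 and C1 carry the two double bonds, a methyl group sits on C5, and a methylene group joins C3 to C1. The partner `[CH2:2]=[CH:4]C(=O)OC` has its ester group on C4, while C2 is a bare methylene end. C3-C4 forms and C1-C2 forms. C3-C5, C9-C1 and C4-C2 each drop to a single bond, and C5-C9 rises to a double bond. The reacting atoms make a ring of six at the saddle point, endo, with the acrylate s-cis.

What would one say with no computer at hand? The forecaster reasoned that the ring already fixes the diene in its reactive arrangement, so the usual conformational price should be paid in advance. It thought that the methyl group on the inner carbon would feed electron density into the diene, and that this should bring the climb down a touch. The forecaster argued that the ester group would polarise the alkene partner. For the reaction energy it reasoned that two pi bonds would be exchanged for two sigma bonds, so the product should lie well below the reactants.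

Now we need a convention: energies are given in electronic energy at ωB97M-V/def2-TZVP//B3LYP-D3(BJ)/def2-SVP in the gas phase, unless something else is named, and a barrier is counted from the separated molecules. On that footing the saddle point shows a barrier of 11.9 kcal/mol in electronic energy above the separated molecules at ωB97M-V/def2-TZVP//B3LYP-D3(BJ)/def2-SVP in the gas phase. The blind forecast of 14.5 kcal/mol for the barrier in electronic energy above the separated molecules at ωB97M-V/def2-TZVP//B3LYP-D3(BJ)/def2-SVP in the gas phase was 2.6 kcal/mol too high. The product side comes with a reaction energy of -31.5 kcal/mol in electronic energy between the separate, relaxed molecules of the two sides at ωB97M-V/def2-TZVP//B3LYP-D3(BJ)/def2-SVP in the gas phase. As for that energy, the blind forecast of -28.0 kcal/mol for the reaction energy in electronic energy between the separate, relaxed molecules of the two sides at ωB97M-V/def2-TZVP//B3LYP-D3(BJ)/def2-SVP in the gas phase was 3.5 kcal/mol too high.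

That same saddle point can be quoted in other kinds of energy. Zero-point energy is the vibrational energy that a molecule keeps even in its lowest vibrational state. Including it, we write a barrier of 13.9 kcal/mol in electronic energy with zero-point energy above the separated molecules at ωB97M-V/def2-TZVP//B3LYP-D3(BJ)/def2-SVP in the gas phase. Next on the board is a barrier of 13.1 kcal/mol in enthalpy above the separated molecules at ωB97M-V/def2-TZVP//B3LYP-D3(BJ)/def2-SVP in the gas phase. Then comes the step to free energy: going from electronic energy to free energy (harmonic, 1 atm) at B3LYP-D3(BJ)/def2-SVP in the gas phase raises the barrier, counted from the separated molecules, by 15.3 kcal/mol. We arrive at a barrier of 27.2 kcal/mol in free energy (harmonic, 1 atm) above the separated molecules at ωB97M-V/def2-TZVP//B3LYP-D3(BJ)/def2-SVP in the gas phase. Treating the low modes differently, we have a barrier of 27.7 kcal/mol in free energy (low modes after Grimme, 1 atm) above the separated molecules at ωB97M-V/def2-TZVP//B3LYP-D3(BJ)/def2-SVP in the gas phase. Changing the standard state leaves us with a barrier of 25.8 kcal/mol in free energy (low modes after Grimme, 1 M) above the separated molecules at ωB97M-V/def2-TZVP//B3LYP-D3(BJ)/def2-SVP in the gas phase.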